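`Br/[CH:6]=[CH:5]/[CH:4]=[CH2:2].C[C:7]1=[CH:1]CCC1=O`

In both reactions the diene `Br/[CH:6]=[CH:5]/[CH:4]=[CH2:2]` adds to the carbon-carbon double bond C1-C7 of a five-membered ring ketone, and bromine stays on C6. In the same step two bonds form, C2-C1 and C6-C7, closing a new six-membered ring. C1-C7 drops to a single bond, C4-C5 rises to a double bond, and C2-C4 and C5-C6 drop to single bonds. One thing differs: the group on C7, methyl in `C[C:7]1=[CH:1]CCC1=O` and methoxy in `CO[C:7]1=[CH:1]CCC1=O`. That group stands directly on a reacting atom, one that receives a new bond.

What happens to the barrier when methyl gives way to methoxy? How far has each new bond come at the transition state, and what charge sits on each reacting carbon? Where does the step end?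

Here the level is ωB97M-V/def2-TZVP//B3LYP-D3(BJ)/def2-SVP in the gas phase, energies are told in electronic energy and a barrier is measured from the separated molecules, save where something else is named. In the calculation, going from the methyl member to the methoxy member lowers the barrier in electronic energy above the separated molecules at ωB97M-V/def2-TZVP//B3LYP-D3(BJ)/def2-SVP in the gas phase by 1.9 kcal/mol, from 21.1 kcal/mol to 19.2 kcal/mol.

Now the transition state of each member. Charges are IAO charges and bond orders are Wiberg bond orders in the IAO basis, at B3LYP-D3(BJ)/def2-SVP. The varied group stands on C7, and the bond to look at now is C6-C7. How much of its change in bond order has it made? The share of its change in bond order that C6-C7 has made at the transition state of the methoxy member, 15%, is smaller than that at the transition state of the methyl member, 22%. And the other new bond? Within the methyl member, C2-C1 is further along than C6-C7 at the transition state of the methyl member, and within the methoxy member, C2-C1 is further along than C6-C7 at the transition state of the methoxy member. Across the pair, the two members are about the same in the share of its change in bond order that C2-C1 has made and the charge on C2, all at the transition state. On the path as a whole, the transition state is early in both members.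

What charges sit on C7, C1 and C6? At C7 itself, the charge on C7 at the transition state of the methyl member, -0.04 e, is more negative than that at the transition state of the methoxy member, 0.15 e. At C1, the other carbon of the ring double bond, the charge on C1 at the transition state of the methoxy member, -0.13 e, is more negative than that at the transition state of the methyl member, -0.10 e. At C6, the diene carbon that carries bromine and meets C7, the charge on C6 at the transition state of the methyl member, -0.20 e, is more positive than that at the transition state of the methoxy member, -0.23 e.

The step ends at the products with their two new bonds, `C[C@]12C(=O)CC[C@H]1CC=C[C@H]2Br` for the methyl member and `CO[C@@]12C(=O)CC[C@@H]1CC=C[C@@H]2Br` for the methoxy member. For these two ends, the reaction energy in electronic energy between the separate, relaxed molecules of the two sides at ωB97M-V/def2-TZVP//B3LYP-D3(BJ)/def2-SVP in the gas phase for the methyl member, -39.2 kcal/mol, is lower than that for the methoxy member, -36.8 kcal/mol. Turning back to the barrier, the barrier in electronic energy above the separated molecules at B3LYP-D3(BJ)/def2-SVP in the gas phase for the methoxy member, 9.3 kcal/mol, is lower than that for the methyl member, 13.4 kcal/mol.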